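The ketene `O=[C:5]=[C:2](Cl)Cl` and the alkyne `CC[C:4]#[C:9]CCC` are the starting structures of both paths discussed here, and the paths differ in which alkyne carbon ends up bonded to which ketene carbon. In the alkyne, C9 carries the propyl group and C4 carries the ethyl group. In the ketene, C5 is the carbonyl carbon and C2 carries the two chlorine atoms.

One path is drawn as `O=[C:5]=[C:2](Cl)Cl.CCC[C:9]#[C:4]CC>>CCC[C:9]1=[C:4](CC)[C:5](=O)[C:2]1(Cl)Cl`. Here C5-C4 forms and C2-C9 forms. The carbonyl carbon becomes bonded to the carbon bearing the ethyl group, and this path goes by the name lighter-group carbon to carbonyl carbon. The rival path is drawn as `O=[C:5]=[C:2](Cl)Cl.CCC[C:9]#[C:4]CC>>CCC[C:9]1=[C:4](CC)[C:2](Cl)(Cl)[C:5]1=O`. There C5-C9 forms and C2-C4 forms. The carbonyl carbon becomes bonded to the carbon bearing the propyl group, and the name is heavier-group carbon to carbonyl carbon.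

Each product is drawn with a four-membered ring that holds a ketone and a ring double bond. The two products are isomers: the ring carbon C2, with its two chlorine atoms, is bonded to C9 in one and to C4 in the other. On both paths C2-C5 drops to a single bond, while the triple bond between C4 and C9 appears as a double bond in each product.

This leaves several questions open. How high is the barrier on each path? At each transition state, which of the two new bonds has come further? Do the charges on the alkyne carbons tell the paths apart?

For the analysis below, the charges are IAO charges and the bond orders are of Wiberg's kind, in the IAO basis, at B3LYP-D3(BJ)/def2-SVP. Where on each path does the saddle point lie? In the calculation, the transition state is early in both paths.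

Now the barriers. Throughout, energies are given in electronic energy at ωB97M-V/def2-TZVP//B3LYP-D3(BJ)/def2-SVP in the gas phase and a barrier is counted from the separated molecules, unless something else is named. The calculation finds that going from the heavier-group carbon to carbonyl carbon path to the lighter-group carbon to carbonyl carbon path lowers the barrier in electronic energy above the separated molecules at ωB97M-V/def2-TZVP//B3LYP-D3(BJ)/def2-SVP in the gas phase by 1.4 kcal/mol, from 10.2 kcal/mol to 8.8 kcal/mol. On these figures, the lighter-group carbon to carbonyl carbon path is favoured over the heavier-group carbon to carbonyl carbon path, of the paths computed.

What sets the two transition states apart? Begin with the overall measures: the two paths are about the same in the mean share of their change in bond order that the two forming bonds have made, the charge on C2, the charge on C5 and the synchronicity, all at the transition state. The paths part company over which alkyne carbon meets C5.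

Which new bond has come further on each path? Computed, C5-C4 is further along than C2-C9 at the transition state of the lighter-group carbon to carbonyl carbon path, and C5-C9 is further along than C2-C4 at the transition state of the heavier-group carbon to carbonyl carbon path. Both of the bonds named there end at C5.

Next come the charges on the alkyne carbons. One saddle point shows a charge of 0.00 e on C4 at the transition state of the lighter-group carbon to carbonyl carbon path beside a charge of 0.09 e on C9. The rival saddle point has a charge of 0.00 e on C9 at the transition state of the heavier-group carbon to carbonyl carbon path beside a charge of 0.09 e on C4.

What of the products? For these, the calculation has it that the reaction energy in electronic energy between the separate, relaxed molecules of the two sides at ωB97M-V/def2-TZVP//B3LYP-D3(BJ)/def2-SVP in the gas phase on the heavier-group carbon to carbonyl carbon path, -58.9 kcal/mol, and that on the lighter-group carbon to carbonyl carbon path, -59.3 kcal/mol, are about the same. The same two transition states have one further computed comparison: the barrier in electronic energy above the separated molecules at B3LYP-D3(BJ)/def2-SVP in the gas phase on the heavier-group carbon to carbonyl carbon path, 4.6 kcal/mol, is higher than that on the lighter-group carbon to carbonyl carbon path, 3.0 kcal/mol.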